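Two bonds have to be made in `c1ccc([N-:6][N+:2]#[CH:4])cc1.C/[CH:7]=[CH:9]/CO>>C[C@@H:7]1[N:6](c2ccccc2)[N:2]=[CH:4][C@H:9]1CO`: C4-C9 and N6-C7. None has to be broken outright: C9-C7 drops to a single bond, and C4-N2, drawn triple on the left, stands double on the right. N2-N6 is drawn as a single bond on both sides. On the left, N6 carries the phenyl group and a formal negative charge, N2 carries the formal positive charge, and C4 is the terminal carbon with its one hydrogen. In the alkene, C7 carries the methyl group and C9 carries the hydroxymethyl group, and the two are joined by the double bond. The drawing pairs C4 with C9 and N6 with C7. The ring of the product has five atoms. Going round it, one passes C7, N6, N2, C4 and C9, and C9 is bonded to C7. C7 and C9 are its two stereocentres, and the phenyl group stays on N6.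

The step drawn here, read from left to right, is a 1,3-dipolar cycloaddition of a nitrile imine to an alkene. The path runs in one stage. This discussion keeps to that one step, read in that one direction, and to what its path contains. To talk about that path, two conventions are needed. Unless something else is named, an energy here is an electronic energy at B3LYP-D3(BJ)/def2-SVP in the gas phase and a barrier is counted from the complex of the two partners. Charges are IAO charges and bond orders are Wiberg bond orders in the IAO basis.

With the conventions in place and C4-C9 and N6-C7 as the bonds to watch, where on the path does the transition state lie? The transition state comes at 26% of the stretch of the path in which the bonds change. The atoms to look at there are C4 and C9 on one side and N6 and C7 on the other. 26% into the stretch of the path in which the bonds change, the electronic energy at B3LYP-D3(BJ)/def2-SVP in the gas phase stands at 11.4 kcal/mol above the complex of the two partners; C4-C9 is 2.29 Å long (bond order 0.26), N6-C7 is 2.51 Å long (0.17). How high does the energy stand at this saddle point? The climb comes out as an 11.4 kcal/mol barrier in electronic energy above the complex of the two partners at B3LYP-D3(BJ)/def2-SVP in the gas phase. Right beside it stands a 14.2 kcal/mol barrier in electronic energy above the complex of the two partners at ωB97M-V/def2-TZVP//B3LYP-D3(BJ)/def2-SVP in the gas phase. How far have the bond changes come at the transition state? Judged by how far the bond changes have come at the transition state, 22% on average (under 40% early, over 60% late), the transition state is early; the per cent of the stretch says where it lies on the way, which is another measure.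

The same four atoms, C4, C9, N6 and C7, are the ones to look at again at the next point of the path. 99% into the stretch of the path in which the bonds change, the electronic energy at B3LYP-D3(BJ)/def2-SVP in the gas phase stands at 39.7 kcal/mol below the complex of the two partners; C4-C9 is 1.52 Å long (bond order 0.98), N6-C7 is 1.67 Å long (0.86). The path goes on beyond the point at 99% of that stretch: the energy there is still 16.5 kcal/mol above the minimum at the product end of the path. The step comes out with a reaction energy of -56.2 kcal/mol in electronic energy between the minima at the two ends of the path at B3LYP-D3(BJ)/def2-SVP in the gas phase.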